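How far does the barrier of this step differ from one level of theory to the next: `C[SiH:7](C)[O:5]/[CH:8]=[CH:4]\[C:6](C1CCC1)=[O:9]>>C[SiH:7](C)[O:9]/[C:6](C1CCC1)=[CH:4]\[CH:8]=[O:5]`?

Let us begin with what the drawing shows. On the left, the silicon atom Si7 carries two methyl groups and one hydrogen, and it is bonded to O5. O5 sits on C8, a carbon with one hydrogen, and C8 is doubly bonded to C4, which also has one hydrogen. C4 is joined to C6, and C6 carries a cyclobutyl group and a double bond to O9. So the chain runs O5, C8, C4, C6, O9, with an oxygen at each end and the silyl group on one of them. On the right, Si7 stands on O9, and C8 has a double bond to O5. The cyclobutyl group stays on C6. Reading across, O9-Si7 forms and O5-Si7 breaks. C6-C4 rises to a double bond, and so does C8-O5. O9-C6 drops to a single bond, and C4-C8 does as well.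

As drawn, from left to right, this step is a 1,5-shift of a silyl group between the two oxygens of a silyl enol ether of a 1,3-dicarbonyl compound.

The saddle point between these two structures and the minima on both sides were optimised at B3LYP-D3(BJ)/def2-SVP. Each other level here is a single point on those geometries. That leaves three questions open. What does going to each other level do to the barrier? What barrier stands at each level? And what reaction energy belongs to each?

Energies are given in electronic energy at B3LYP-D3(BJ)/def2-SVP in the gas phase, unless something else is named, and a barrier is counted from the reactant at its lowest located minimum.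

Two of the other levels share a functional, and we take them one basis set after the other. Going from B3LYP-D3(BJ)/def2-SVP to M06-2X/6-31G(d)//B3LYP-D3(BJ)/def2-SVP, in electronic energy in the gas phase, moves the barrier, counted from the reactant at its lowest located minimum, by 0.2 kcal/mol, which counts as about the same. That functional with its second basis set is the next case. Going from B3LYP-D3(BJ)/def2-SVP to M06-2X/def2-TZVP//B3LYP-D3(BJ)/def2-SVP, in electronic energy in the gas phase, raises the barrier, counted from the reactant at its lowest located minimum, by 1.4 kcal/mol. The last of the three brings a different functional, on the basis set of the geometry's own level. Going from B3LYP-D3(BJ)/def2-SVP to PBE0-D3(BJ)/def2-SVP//B3LYP-D3(BJ)/def2-SVP, in electronic energy in the gas phase, lowers the barrier, counted from the reactant at its lowest located minimum, by 1.5 kcal/mol.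

Now for the heights themselves, in the same order of levels. The barrier in electronic energy above the reactant at its lowest located minimum in the gas phase, always with the saddle point and the minima on both sides as optimised at B3LYP-D3(BJ)/def2-SVP, comes to 7.7 kcal/mol at B3LYP-D3(BJ)/def2-SVP, 7.5 kcal/mol at M06-2X/6-31G(d), 9.1 kcal/mol at M06-2X/def2-TZVP and 6.2 kcal/mol at PBE0-D3(BJ)/def2-SVP.

The two ends of the step remain, `C[SiH](C)O/C=C\C(=O)C1CCC1` on one side and `C[SiH](C)O/C(=C\C=O)C1CCC1` on the other. Between them the calculation arrives at a reaction energy of -2.4 kcal/mol in electronic energy between the separate, relaxed molecules of the two sides at B3LYP-D3(BJ)/def2-SVP in the gas phase. The first single point brings a reaction energy of -1.7 kcal/mol in electronic energy between the separate, relaxed molecules of the two sides at M06-2X/6-31G(d)//B3LYP-D3(BJ)/def2-SVP in the gas phase. Next comes a reaction energy of -1.2 kcal/mol in electronic energy between the separate, relaxed molecules of the two sides at M06-2X/def2-TZVP//B3LYP-D3(BJ)/def2-SVP in the gas phase. The last entry in the series is a reaction energy of -2.2 kcal/mol in electronic energy between the separate, relaxed molecules of the two sides at PBE0-D3(BJ)/def2-SVP//B3LYP-D3(BJ)/def2-SVP in the gas phase.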